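Given `C[CH:6]([N:4]=O)[O:2][C:1](N)=O>>C[CH:6]=[O:2].N[C:1](=O)[N:4]=O`, what happens to the bonds C1-N4, C1-O2, C6-N4 and C6-O2, and how far is the barrier of such a step corrected?

In this step, as in every member of its class, a carbon-nitrogen bond forms, a carbon-nitrogen bond breaks, a carbon-oxygen bond breaks and a carbon-oxygen single bond becomes a double bond; the members are steps that start from one molecule, all from two public data sets and recomputed here. Membership goes by the changing bonds and by which of them share an atom, not by what else the molecule bears; the largest member has 10 non-hydrogen atoms.

C1-N4 has to be made, C1-O2 and C6-N4 have to be broken, and C6-O2 rises to a double bond. The starting molecule, `C[CH:6]([N:4]=O)[O:2][C:1](N)=O`, is a carbamate. Its C6 carries a methyl group, one hydrogen, O2 and N4. N4 is the nitrogen of a nitroso group, with a double bond to its own oxygen and a single bond to C6. O2 is the bridging oxygen of the carbamate, single-bonded to C6 on one side and to C1 on the other. C1 is the carbonyl carbon, and besides O2 it bears a double-bonded oxygen and an amino group. Each of the four changing bonds joins two of the atoms C1, O2, C6 and N4, and at the saddle point these reacting atoms form a ring of four atoms. Two molecules come out of the one. In acetaldehyde, `C[CH:6]=[O:2]`, C6 now bears O2 as a carbonyl oxygen. In `N[C:1](=O)[N:4]=O`, C1 now bears the nitroso nitrogen N4 in place of O2.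

The two barriers told here count from the minimum at the reactant end of the path; in this class one molecule passes through the saddle point; all at B3LYP-D3(BJ)/def2-SVP in the gas phase, the geometries and harmonic frequencies too. The zero-point energy is the vibrational energy left at absolute zero; the saddle point's share less the starting point's is added to the electronic barrier. This step's barrier goes from 46.3 kcal/mol in electronic energy to 44.9 kcal/mol with zero-point energy: by -1.4 kcal/mol. -1.9 kcal/mol is the median correction over 123 of the class's steps, and -2.9 kcal/mol to -1.2 kcal/mol holds four in five of them; the step told here lies inside that range. An estimate for a further step of the class: its electronic barrier with 1.9 kcal/mol taken off, give or take 1.0 kcal/mol; at least four counted steps in five bear that out. Checked on this step itself: 44.4 kcal/mol from the rule, 44.9 kcal/mol from the calculation, a distance of 0.5 kcal/mol, inside the margin.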